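`CC(C)[C:7]#[N+:6][O-:1].C[C:2](F)=[CH2:3]`

Five atoms carry every change in this step, and at the saddle point they stand in a ring: O1, N6 and C7 from the nitrile oxide `CC(C)C#[N+][O-]`, C2 and C3 from the fluoroalkene `C=C(C)F`. With labels the step is `CC(C)[C:7]#[N+:6][O-:1].C[C:2](F)=[CH2:3]>>CC(C)[C:7]1=[N:6][O:1][CH2:3][C@:2]1(C)F`. C7 bears the isopropyl group; C2 bears the methyl group and the fluorine; C3 is the methylene end. C7-C2 forms and O1-C3 forms. C7-N6 drops to a double bond, and C2-C3 drops to a single bond. The product `CC(C)[C:7]1=[N:6][O:1][CH2:3][C@:2]1(C)F` holds the fluorine on the ring carbon next to C7.

What has to be known before any barrier can be quoted? Where the geometries come from, and what the zero is. The saddle point and the minima on both sides were optimised at B3LYP-D3(BJ)/def2-SVP in the gas phase; each further level is a single point on those structures. As for the convention, barriers are counted from the separated molecules; unless something else is named they are given in electronic energy, in the gas phase, at B3LYP-D3(BJ)/def2-SVP.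

How high is the barrier at the level of the geometries? The step has a barrier in electronic energy above the separated molecules at B3LYP-D3(BJ)/def2-SVP in the gas phase that comes to 14.2 kcal/mol.

What does each further level give? Keeping the first name and changing the basis set, one obtains a barrier in electronic energy above the separated molecules at B3LYP-D3(BJ)/6-31G(d)//B3LYP-D3(BJ)/def2-SVP in the gas phase that comes to 12.6 kcal/mol. Next stands a barrier in electronic energy above the separated molecules at M06-2X/6-311+G(d,p)//B3LYP-D3(BJ)/def2-SVP in the gas phase that comes to 19.7 kcal/mol. Then comes a barrier in electronic energy above the separated molecules at ωB97X-D/6-311+G(d,p)//B3LYP-D3(BJ)/def2-SVP in the gas phase that comes to 19.2 kcal/mol. The remaining single point yields a barrier in electronic energy above the separated molecules at ωB97X-D/def2-SVP//B3LYP-D3(BJ)/def2-SVP in the gas phase that comes to 18.1 kcal/mol.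

And the energy between the two sides? At the level of the geometries the calculation finds a reaction energy in electronic energy between the separate, relaxed molecules of the two sides at B3LYP-D3(BJ)/def2-SVP in the gas phase that comes to -39.3 kcal/mol. The second level has a reaction energy in electronic energy between the separate, relaxed molecules of the two sides at B3LYP-D3(BJ)/6-31G(d)//B3LYP-D3(BJ)/def2-SVP in the gas phase that comes to -42.7 kcal/mol. The third has a reaction energy in electronic energy between the separate, relaxed molecules of the two sides at M06-2X/6-311+G(d,p)//B3LYP-D3(BJ)/def2-SVP in the gas phase that comes to -44.2 kcal/mol. The fourth shows a reaction energy in electronic energy between the separate, relaxed molecules of the two sides at ωB97X-D/6-311+G(d,p)//B3LYP-D3(BJ)/def2-SVP in the gas phase that comes to -43.1 kcal/mol, and the fifth a reaction energy in electronic energy between the separate, relaxed molecules of the two sides at ωB97X-D/def2-SVP//B3LYP-D3(BJ)/def2-SVP in the gas phase that comes to -45.2 kcal/mol.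

Which way, and by how much, does each barrier stand from that of the geometry's own level? Set against B3LYP-D3(BJ)/def2-SVP, B3LYP-D3(BJ)/6-31G(d)//B3LYP-D3(BJ)/def2-SVP lowers the barrier, counted from the separated molecules, by 1.6 kcal/mol, both in electronic energy in the gas phase. Set against B3LYP-D3(BJ)/def2-SVP, M06-2X/6-311+G(d,p)//B3LYP-D3(BJ)/def2-SVP raises the barrier, counted from the separated molecules, by 5.5 kcal/mol, both in electronic energy in the gas phase. Set against B3LYP-D3(BJ)/def2-SVP, ωB97X-D/6-311+G(d,p)//B3LYP-D3(BJ)/def2-SVP raises the barrier, counted from the separated molecules, by 4.9 kcal/mol, both in electronic energy in the gas phase. Set against B3LYP-D3(BJ)/def2-SVP, ωB97X-D/def2-SVP//B3LYP-D3(BJ)/def2-SVP raises the barrier, counted from the separated molecules, by 3.9 kcal/mol, both in electronic energy in the gas phase.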